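Notes to self on this step: `CC[N+:1](=[CH2:2])[O-:8].COC(OC)[C:6]#[CH:9]>>CC[N:1]1[CH2:2][C:6](C(OC)OC)=[CH:9][O:8]1`.

The forecaster judged the acetal group on the alkyne a weak activator at first sight. It reasoned that the alkyne would bring little electronic acceleration to the step.

The step drawn here, read from left to right, is a 1,3-dipolar cycloaddition of a nitrone to an alkyne.

Partner A is `[CH2:2]=[N+:1]([O-:8])CC`, which bears N1, C2 and O8, and partner B is `[CH:9]#[C:6]C(OC)OC`, which bears C6 and C9.

Reading the drawing first. N1 carries the ethyl group and is bonded to both C2 and O8, with a formal plus on N1 and a formal minus on O8. C2 is the methylene end of the nitrone. C6 carries the carbon with the two methoxy groups, and C9 is the terminal alkyne carbon with its hydrogen. Two bonds form, C2-C6 and O8-C9. The product ring holds five atoms: N1, C2, C6, C9 and O8. In the drawing, C2-N1 drops to a single bond, and the triple bond C6-C9 ends as a ring double bond.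

Back to the forecaster, who had more to go on than the acetal group. It reasoned that the nitrone carbon would be easy to reach with no substituent on it. The forecaster concluded that counting from a weakly bound complex of the two molecules would add to the barrier. For the geometry, the forecaster reasoned that C2 would be the more reactive end of the nitrone toward C6. The forecaster expected C2-C6 to be the shorter of the two forming bonds at the transition state, with O8-C9 still the longer one. The forecaster reasoned that the step would be strongly exothermic. The transition state should then be early, with both forming bonds still long and the two molecules little distorted.

Now the calculation, geometry first. The saddle point has a single imaginary frequency of 393i cm-1, and the path has a single stage.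

Start with the carbon-carbon contact: the optimised structure has a C2-C6 distance of 2.18 Å at the transition state. The forecast of 2.22 Å for C2-C6 came out 0.04 Å too long, which counts as a hit.

On to the contact at the oxygen end, where the same structure shows an O8-C9 distance of 2.09 Å. The forecast of 2.35 Å for O8-C9 came out 0.26 Å too long. The guess that C2-C6 would be the shorter of the two forming bonds did not hold.

For scale, the same two bonds come to a C2-C6 distance of 1.51 Å at the product end of the path and an O8-C9 distance of 1.36 Å.

How far have the bonds come at the saddle point? Bond orders are Wiberg bond orders in the IAO basis and charges are IAO charges, at B3LYP-D3(BJ)/def2-SVP. The two new contacts carry a C2-C6 bond order of 0.34 at the transition state and an O8-C9 bond order of 0.33. The old framework of the two molecules shows a C2-N1 bond order of 1.41, a C6-C9 bond order of 2.48 and an N1-O8 bond order of 1.23. As a share of the whole way, C2-C6 has covered 34% of the way to its product bond order, and O8-C9 has covered 30% of the way to its product bond order. The two forming bonds have made 32% of their change in bond order on average. At the transition state, C2-C6 and O8-C9 are about equally far along, and the calculation puts a synchronicity of 0.94 at the transition state on that. The blind forecast that the transition state would be early holds: this is an early transition state.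

What about charge? Partner A has given up 0.06 e of charge at the transition state, and partner B has taken up 0.06 e of charge at the transition state. Atom by atom, O8 carries -0.52 e on O8 at the reactant end of the path and then -0.43 e on O8 at the transition state. On the alkyne side, C6 carries -0.07 e on C6 at the reactant end of the path and then -0.12 e on C6 at the transition state.

The frontier orbitals of the isolated partners are worth one line. The gap from the HOMO of partner A to the LUMO of partner B at B3LYP-D3(BJ)/def2-SVP, 6.8 eV, and the gap from the HOMO of partner B to the LUMO of partner A at B3LYP-D3(BJ)/def2-SVP, 6.8 eV, are about the same.

Now the energies. Unless something else is named, an energy here is an electronic energy at ωB97M-V/def2-TZVP on geometries from B3LYP-D3(BJ)/def2-SVP in the gas phase and a barrier is counted from the complex of the two partners. The whole step comes with a reaction energy of -46.1 kcal/mol at ωB97M-V/def2-TZVP//B3LYP-D3(BJ)/def2-SVP in the gas phase, in electronic energy, between the minima at the two ends of the path.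

What does it cost to reach the saddle point? Splitting that cost into distortion and interaction needs the smaller basis. The electronic distortion energy of partner A at B3LYP-D3(BJ)/def2-SVP in the gas phase, 12.1 kcal/mol, is larger than that of partner B, 9.7 kcal/mol. The 12.1 kcal/mol of electronic energy to distort partner A, the 9.7 kcal/mol of electronic energy to distort partner B and the electronic interaction energy of -17.0 kcal/mol between them add up to the barrier of 4.8 kcal/mol in electronic energy above the separated molecules at B3LYP-D3(BJ)/def2-SVP in the gas phase.

Last comes a barrier of 16.8 kcal/mol at ωB97M-V/def2-TZVP//B3LYP-D3(BJ)/def2-SVP in the gas phase, in electronic energy, above the complex of the two partners. The blind forecast of 17.0 kcal/mol for the barrier in electronic energy above the complex of the two partners at ωB97M-V/def2-TZVP//B3LYP-D3(BJ)/def2-SVP in the gas phase came out 0.2 kcal/mol too high, which counts as a hit.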